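Note to self on this step, starting from the drawings. In `C[C:8](C)=[CH:1]N` the double bond runs between C8 and C1. C8 carries two methyl groups, and C1 carries an amino group and one hydrogen. In `C[C:5](N)=[O:4]` C5 carries a methyl group and an amino group and is double-bonded to O4. Both molecules bring one double bond to the step.

The whole reaction as drawn: `C[C:8](C)=[CH:1]N.C[C:5](N)=[O:4]>>C[C:5]1(N)[O:4][C:8](C)(C)[CH:1]1N`. Reading across the arrow, C5-C1 forms and O4-C8 forms. C8-C1 drops to a single bond, and C5-O4 drops to a single bond. The product has a four-membered ring of C5, O4, C8 and C1, with the oxygen between C5 and C8. The two methyl groups stay on C8, the amino group stays on C1, and C5 keeps its methyl and amino groups.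

At the saddle point the reacting atoms form a ring of four atoms. That saddle point and the minima on both sides were optimised at B3LYP-D3(BJ)/def2-SVP, and every other level here is a single point on those geometries.

So what is open? How high is the barrier at the level of the geometry? What number does each of the other levels give for this same saddle point? And in which direction, and by how much, does each of them differ?

The level is B3LYP-D3(BJ)/def2-SVP in the gas phase and the energies are given in electronic energy, unless something else is named; a barrier is counted from the separated molecules. For the saddle point of this step, the calculation finds a barrier in electronic energy above the separated molecules at B3LYP-D3(BJ)/def2-SVP in the gas phase that comes to 57.9 kcal/mol. Staying with the same basis set, the single point delivers a barrier in electronic energy above the separated molecules at B3LYP/def2-SVP//B3LYP-D3(BJ)/def2-SVP in the gas phase that comes to 66.1 kcal/mol. Two levels with another basis set remain. The first of them returns a barrier in electronic energy above the separated molecules at M06-2X/def2-TZVP//B3LYP-D3(BJ)/def2-SVP in the gas phase that comes to 60.9 kcal/mol. The second has a barrier in electronic energy above the separated molecules at ωB97M-V/def2-TZVP//B3LYP-D3(BJ)/def2-SVP in the gas phase that comes to 59.0 kcal/mol.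

Now the shifts, level by level, in the same order. Start with the level that shares the basis set: set against B3LYP-D3(BJ)/def2-SVP, B3LYP/def2-SVP//B3LYP-D3(BJ)/def2-SVP raises the barrier, counted from the separated molecules, by 8.2 kcal/mol, both in electronic energy in the gas phase. Then comes the first of the pair with the other basis set: set against B3LYP-D3(BJ)/def2-SVP, M06-2X/def2-TZVP//B3LYP-D3(BJ)/def2-SVP raises the barrier, counted from the separated molecules, by 3.0 kcal/mol, both in electronic energy in the gas phase. Last comes the remaining level, and here, set against B3LYP-D3(BJ)/def2-SVP, ωB97M-V/def2-TZVP//B3LYP-D3(BJ)/def2-SVP raises the barrier, counted from the separated molecules, by 1.1 kcal/mol, both in electronic energy in the gas phase.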